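Which nitrogen of the azide `N#CC[N:9]=[N+:5]=[N-:8]` bonds to which carbon of the alkene `C[C:2](C)=[CH:7]C(=O)C(F)(F)F`, and how high is each barrier?

Good question; let us begin with the drawings. In the azide, N9 carries the cyanomethyl group, N5 sits in the middle of the chain, and N8 is the terminal nitrogen with no substituent. In the alkene, C2 carries two methyl groups, while C7 carries one hydrogen and the trifluoroacetyl group. The azide has to add across the double bond between those two carbons. Each end of the azide can meet each end of that double bond, so there are two pairings.

In one pairing, N9-C7 and N8-C2 form: `N#CC[N:9]=[N+:5]=[N-:8].C[C:2](C)=[CH:7]C(=O)C(F)(F)F>>C[C:2]1(C)[N:8]=[N:5][N:9](CC#N)[C@H:7]1C(=O)C(F)(F)F`. Call this the trifluoroacetyl-bearing carbon at substituted nitrogen path. In the other pairing, N9-C2 and N8-C7 form: `N#CC[N:9]=[N+:5]=[N-:8].C[C:2](C)=[CH:7]C(=O)C(F)(F)F>>C[C:2]1(C)[N:9](CC#N)[N:5]=[N:8][C@H:7]1C(=O)C(F)(F)F`. Call this one the trifluoroacetyl-bearing carbon at terminal nitrogen path. Each pairing closes a ring of five atoms, made of C2, C7 and the three nitrogens, and gives `C[C:2]1(C)[N:8]=[N:5][N:9](CC#N)[C@H:7]1C(=O)C(F)(F)F` on the one side and `C[C:2]1(C)[C@H:7](C(=O)C(F)(F)F)[N:8]=[N:5][N:9]1CC#N` on the other. The bond between C2 and C7 drops to a single bond in both, as does the bond between N5 and N9.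

What could one foresee from the structures alone? One would expect the trifluoroacetyl group to pull electron density out of the double bond and make C2 the electrophilic end of the alkene. The forecaster mistook N8 for the nucleophilic end of the azide, which is in fact the substituted nitrogen N9, and so reasoned that N8 would reach for C2. It thought that C2 with its two methyl groups would be better matched with the bare N8 than with N9 and its cyanomethyl arm. The forecaster expected that the trifluoroacetyl-bearing carbon at substituted nitrogen path would have the lower barrier. It guessed how wide the gap between the two barriers would be.

For the energies, unless the sentence names something else, read every energy as electronic energy at ωB97M-V/def2-TZVP on geometries from B3LYP-D3(BJ)/def2-SVP in the gas phase and every barrier as measured from the separated molecules. The blind forecast that the trifluoroacetyl-bearing carbon at substituted nitrogen path would have the lower barrier does not hold: the barrier in electronic energy above the separated molecules at ωB97M-V/def2-TZVP//B3LYP-D3(BJ)/def2-SVP in the gas phase on the trifluoroacetyl-bearing carbon at terminal nitrogen path, 18.2 kcal/mol, is lower than that on the trifluoroacetyl-bearing carbon at substituted nitrogen path, 21.1 kcal/mol. As for the width of the gap, the blind forecast of 4.0 kcal/mol for the gap by which the trifluoroacetyl-bearing carbon at substituted nitrogen path would lie below the other, both barriers taken in electronic energy above the separated molecules at ωB97M-V/def2-TZVP//B3LYP-D3(BJ)/def2-SVP in the gas phase, came out 6.9 kcal/mol too large. In the calculation, the barrier in electronic energy above the separated molecules at ωB97M-V/def2-TZVP//B3LYP-D3(BJ)/def2-SVP in the gas phase of the trifluoroacetyl-bearing carbon at substituted nitrogen path lies 2.9 kcal/mol above that of the trifluoroacetyl-bearing carbon at terminal nitrogen path. The trifluoroacetyl-bearing carbon at terminal nitrogen path is favoured over the trifluoroacetyl-bearing carbon at substituted nitrogen path, of the paths computed.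

Next comes the question of what the two saddle points look like. One convention first: the charges are IAO charges and the bond orders are of Wiberg's kind, in the IAO basis, at B3LYP-D3(BJ)/def2-SVP. In both paths the reacting atoms form a ring of five atoms at the transition state, and the carbonyl group on C7 is s-cis in both. Begin with the contacts that are forming. N8-C2 at the transition state of the trifluoroacetyl-bearing carbon at substituted nitrogen path, 1.98 Å, is shorter than N9-C7, 2.15 Å, and the transition state of the trifluoroacetyl-bearing carbon at substituted nitrogen path is central. Across the fork, N8-C7 at the transition state of the trifluoroacetyl-bearing carbon at terminal nitrogen path, 2.23 Å, is longer than N9-C2, 2.06 Å, and the transition state of the trifluoroacetyl-bearing carbon at terminal nitrogen path is early.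

How is charge spread over the four atoms that make the new bonds? For N9, the charge on N9 at the transition state of the trifluoroacetyl-bearing carbon at terminal nitrogen path, -0.20 e, and that at the transition state of the trifluoroacetyl-bearing carbon at substituted nitrogen path, -0.18 e, are about the same. The other three atoms carry -0.14 e on N8 at the transition state of the trifluoroacetyl-bearing carbon at substituted nitrogen path, -0.18 e on C7 and 0.09 e on C2. Set beside them stand -0.12 e on N8 at the transition state of the trifluoroacetyl-bearing carbon at terminal nitrogen path, -0.24 e on C7 and 0.14 e on C2.

Now the products, the two rings drawn above. The reaction energy in electronic energy between the separate, relaxed molecules of the two sides at ωB97M-V/def2-TZVP//B3LYP-D3(BJ)/def2-SVP in the gas phase on the trifluoroacetyl-bearing carbon at terminal nitrogen path, -24.8 kcal/mol, is higher than that on the trifluoroacetyl-bearing carbon at substituted nitrogen path, -28.6 kcal/mol.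

One more comparison remains, for the same two barriers. The barrier in electronic energy above the separated molecules at B3LYP-D3(BJ)/def2-SVP in the gas phase on the trifluoroacetyl-bearing carbon at substituted nitrogen path, 14.3 kcal/mol, is higher than that on the trifluoroacetyl-bearing carbon at terminal nitrogen path, 11.6 kcal/mol.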